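Student: For the step `C[Si](C)(C)C[C@@H:5]1[CH2:9][CH:2]=[N:6]1>>C[Si](C)(C)C/[CH:5]=[N:6]/[CH:2]=[CH2:9]`, which bonds change, what is its barrier from one kind of calculation to the other, and what do I allow for on a next step like it?

Tutor: The bond that has to break is C9-C5, and the bonds that change their order are C9-C2, N6-C5 and C2-N6; no bond forms between atoms that were apart in the reactant.

The step drawn here, read from left to right, is a four-electron ring opening of a 1-azetine.

Look at the left-hand molecule. It holds a ring of four atoms, C5, C9, C2 and N6, and the four bonds of that ring are the very four that change. C2-N6 is the one double bond of the ring. C2 bears one hydrogen, and N6 bears none. C9 is a methylene with two hydrogens, set between C5 and C2. C5 is the one ring atom with a substituent and the one stereocentre of the molecule: it bears a hydrogen and a trimethylsilylmethyl group, a methylene joined to a silicon atom that carries three methyl groups. None of the bonds of that group is among those that change.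

Now go through the changes. C9-C5 breaks, and the ring opens. C9-C2 rises to a double bond. N6-C5 rises to a double bond. C2-N6 drops to a single bond.

The product is an open chain with two new double bonds, linked through N6 and C2. C9 is now a terminal methylene. C5 bears its hydrogen and the silicon-bearing side chain and is no longer a stereocentre, and its double bond to N6 is drawn as the E isomer.

Counted from the reactant at its lowest located minimum: electronic energies, gas phase, geometries from B3LYP-D3(BJ)/def2-SVP throughout.

This step's barrier reads 28.1 kcal/mol at B3LYP-D3(BJ)/def2-SVP and 30.6 kcal/mol at ωB97M-V/def2-TZVP, a move by +2.5 kcal/mol.

Over 328 steps of the class, computed alike, that change has a median of +3.7 kcal/mol; its middle eight tenths run from +2.7 kcal/mol to +5.3 kcal/mol: this step lies under the lower end of that span.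

In eight of ten or more of these steps the class's median, added to the barrier at B3LYP-D3(BJ)/def2-SVP, gave the barrier at ωB97M-V/def2-TZVP to within 1.6 kcal/mol: on a next step of the class computed alike allow for that much.

For this step the sum is 31.8 kcal/mol and the barrier at ωB97M-V/def2-TZVP 30.6 kcal/mol: 1.2 kcal/mol apart, within the allowance.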